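`FC(F)(F)[C:4]([CH:3]=[CH2:5])=[CH2:8].c1coc(C[CH:1]=[O:7])c1`

The trifluoromethyl group stands on C4, an internal carbon of the diene, and C4 is bonded to C3 and to the methylene end C8. The other diene end, C5, is also a methylene and is bonded to C3. The aldehyde carbon C1 carries O7 and a methylene group that leads to a furan ring.

The reaction as drawn is `FC(F)(F)[C:4]([CH:3]=[CH2:5])=[CH2:8].c1coc(C[CH:1]=[O:7])c1>>FC(F)(F)[C:4]1=[CH:3][CH2:5][C@H:1](Cc2ccco2)[O:7][CH2:8]1`.

As drawn, from left to right, this step is a hetero-Diels-Alder reaction of a diene with a heterodienophile.

Two bonds form, C5-C1 and C8-O7, and the drawn product holds a six-membered ring containing O7. C1-O7 drops to a single bond, as do C5-C3 and C4-C8, while C3-C4 rises to a double bond.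

What might one anticipate from these structures? One would expect the trifluoromethyl group to withdraw density from the diene. The aldehyde carbon should be electron-poor too, so the two partners would be poorly matched. The forecaster judged a plain aldehyde without a Lewis acid to be a weak heterodienophile. The forecaster concluded that this mismatch would raise the barrier. The forecaster reasoned that two pi bonds would turn into two sigma bonds. The new carbon-oxygen bond should be a strong one, and the step should release energy. The forecaster expected less release than in an all-carbon case because the carbonyl pi bond given up would be strong.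

How high is the barrier? The level is ωB97M-V/def2-TZVP//B3LYP-D3(BJ)/def2-SVP in the gas phase, the energies are given in electronic energy and a barrier is counted from the separated molecules, unless something else is named. The calculation gives a barrier of 20.7 kcal/mol at ωB97M-V/def2-TZVP//B3LYP-D3(BJ)/def2-SVP in the gas phase, in electronic energy, above the separated molecules. The blind forecast of 28.0 kcal/mol for the barrier in electronic energy above the separated molecules at ωB97M-V/def2-TZVP//B3LYP-D3(BJ)/def2-SVP in the gas phase turned out 7.3 kcal/mol too high.

How does that number depend on the kind of energy? Zero-point energy enters first, with a barrier of 22.9 kcal/mol at ωB97M-V/def2-TZVP//B3LYP-D3(BJ)/def2-SVP in the gas phase, in electronic energy with zero-point energy, above the separated molecules. The enthalpy of activation is the enthalpy difference between the saddle point and the starting molecules: electronic energy plus zero-point and thermal energy plus the pressure-volume term. For this step the calculation has a barrier of 22.0 kcal/mol at ωB97M-V/def2-TZVP//B3LYP-D3(BJ)/def2-SVP in the gas phase, in enthalpy, above the separated molecules. Free energy brings a barrier of 36.3 kcal/mol at ωB97M-V/def2-TZVP//B3LYP-D3(BJ)/def2-SVP in the gas phase, in free energy (harmonic, 1 atm), above the separated molecules. The treatment of the low modes after Grimme brings a barrier of 37.4 kcal/mol at ωB97M-V/def2-TZVP//B3LYP-D3(BJ)/def2-SVP in the gas phase, in free energy (low modes after Grimme, 1 atm), above the separated molecules. At the other standard state, the same two treatments give a barrier of 34.4 kcal/mol at ωB97M-V/def2-TZVP//B3LYP-D3(BJ)/def2-SVP in the gas phase, in free energy (harmonic, 1 M), above the separated molecules and a barrier of 35.5 kcal/mol at ωB97M-V/def2-TZVP//B3LYP-D3(BJ)/def2-SVP in the gas phase, in free energy (low modes after Grimme, 1 M), above the separated molecules.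

What does the choice of method do to the same saddle point? One set of structures, the saddle point and the minima on both sides as optimised at B3LYP-D3(BJ)/def2-SVP, gives a barrier in electronic energy above the separated molecules in the gas phase of 15.1 kcal/mol at B3LYP-D3(BJ)/def2-SVP, 14.0 kcal/mol at B3LYP-D3(BJ)/6-31G(d), 13.0 kcal/mol at PBE0-D3(BJ)/def2-SVP, 21.8 kcal/mol at ωB97X-D/def2-TZVP and 20.7 kcal/mol at ωB97M-V/def2-TZVP. Measured against the geometry's own level, the three shifts are these. Going from B3LYP-D3(BJ)/def2-SVP to B3LYP-D3(BJ)/6-31G(d)//B3LYP-D3(BJ)/def2-SVP, in electronic energy in the gas phase, lowers the barrier, counted from the separated molecules, by 1.1 kcal/mol. Going from B3LYP-D3(BJ)/def2-SVP to PBE0-D3(BJ)/def2-SVP//B3LYP-D3(BJ)/def2-SVP, in electronic energy in the gas phase, lowers the barrier, counted from the separated molecules, by 2.1 kcal/mol. Going from B3LYP-D3(BJ)/def2-SVP to ωB97X-D/def2-TZVP//B3LYP-D3(BJ)/def2-SVP, in electronic energy in the gas phase, raises the barrier, counted from the separated molecules, by 6.7 kcal/mol.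

What does a surrounding medium do? In the first continuum treatment, going from the gas phase to a conductor-like polarizable continuum model of acetonitrile at B3LYP-D3(BJ)/def2-SVP, in electronic energy, raises the barrier, counted from the separated molecules, by 2.0 kcal/mol. In the second, going from the gas phase to the SMD (solvation model based on density) continuum model of acetonitrile at B3LYP-D3(BJ)/def2-SVP, in electronic energy, raises the barrier, counted from the separated molecules, by 1.4 kcal/mol. In the third, going from the gas phase to the SMD (solvation model based on density) continuum model of toluene at B3LYP-D3(BJ)/def2-SVP, in electronic energy, moves the barrier, counted from the separated molecules, by 0.8 kcal/mol: the two values count as about the same.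

Where does the step lead? The path shows a reaction energy of -25.8 kcal/mol at ωB97M-V/def2-TZVP//B3LYP-D3(BJ)/def2-SVP in the gas phase, in electronic energy, between the minima at the two ends of the path. The step has a reaction energy of -23.5 kcal/mol at B3LYP-D3(BJ)/def2-SVP in the gas phase, in electronic energy, between the minima at the two ends of the path. The two sides show a reaction energy of -32.1 kcal/mol at ωB97M-V/def2-TZVP//B3LYP-D3(BJ)/def2-SVP in the gas phase, in electronic energy, between the separate, relaxed molecules of the two sides. The blind forecast of -20.0 kcal/mol for the reaction energy in electronic energy between the separate, relaxed molecules of the two sides at ωB97M-V/def2-TZVP//B3LYP-D3(BJ)/def2-SVP in the gas phase turned out 12.1 kcal/mol too high.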